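Here is the step, with the reacting atoms labelled: `COC(=O)OC[CH2:5][C:7](=O)[N:3]=[N+:2]=[N-:8]>>COC(=O)OC[CH2:5][N:3]=[C:7]=O.[N:2]#[N:8]`. Start at the carbonyl end of the reactant. C7 is a carbonyl carbon with three neighbours: its oxygen, the methylene carbon C5 and the azide nitrogen N3, so the group is an acyl azide. The azide is a chain of three nitrogens, N3, N2 and N8, drawn with two double bonds, a formal plus on N2 and a formal minus on N8. On the other side of C5 sits a second methylene carbon, unlabelled, and that one carries the oxygen of a methyl carbonate group. Nothing in the carbonate group changes between the two sides of the reaction, so for these notes it is just the far end of the substituent on C5.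

Now the product side. C5 has lost its bond to C7 and is bonded to N3 instead. N3 is still bonded to C7, and C7 still has its oxygen, so the new group is an isocyanate. N2 and N8 have left as dinitrogen, a separate molecule with no formal charges.

Bookkeeping, for my own later use: one bond forms and two break. C5-N3 forms. C5-C7 breaks. N3-N2 breaks. C7-N3 rises to a double bond, and N2-N8 rises to a triple bond. Put in words, the methylene carbon C5 moves from C7 to N3 in the same step that N3 gives up N2. One reactant goes in, two products come out, and a single saddle point stands between the two ends. What is left to ask is how high that saddle point stands.

No structure was relaxed in a solvent: each number there rests on single points at the gas-phase geometries and is set against the gas phase; energies are electronic, at B3LYP-D3(BJ)/def2-SVP, the barrier counted from the minimum at the reactant end of the path; 0.5 kcal/mol or less counts as about the same. For this step the calculation finds a barrier of 37.3 kcal/mol in the gas phase. Acetonitrile lowers the barrier by 1.9 kcal/mol in the conductor-like model and lowers it by 1.2 kcal/mol in SMD. Toluene lowers the barrier by 1.1 kcal/mol in the conductor-like model and lowers it by 0.3 kcal/mol in SMD: the second counts as about the same as in the gas phase. Of the two solvents in the conductor-like model, acetonitrile gives the lower barrier, by 0.8 kcal/mol. The charges are IAO charges. The labelled atoms are the methylene carbon C5, the carbonyl carbon C7 and the three azide nitrogens N3, N2 and N8; at them C5-N3 forms, C5-C7 and N3-N2 break, C7-N3 rises to a double bond and N2-N8 rises to a triple bond. At the transition state the labelled atoms bear 0.43 e less charge, signs aside, than at the reactant end of the path. Take 100 steps computed alike whose labelled atoms bear over 0.10 e less charge, signs aside, at the transition state: acetonitrile in the conductor-like model lowers the barrier in 31 of them, leaves it about the same in 36 and raises it in 33; this step is among the 31 with the lower barrier; in SMD acetonitrile lowers this step's barrier. On the same geometries the more reliable ωB97M-V/def2-TZVP gives this step a gas-phase barrier of 28.9 kcal/mol.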